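`C=[C:6](/[CH:7]=[CH:3]\C)[N:5](N)O`

An amino group and a hydroxyl group sit on N5, a methyl group sits on C3, and C6 bears a terminal methylene group, in the step drawn as `C=[C:6](/[CH:7]=[CH:3]\C)[N:5](N)O>>C=[C:6]1[CH-:7][C@@H:3](C)[N@+:5]1(N)O`. The steps of one class all share one pattern of changing bonds between the same elements; in this step a carbon-nitrogen bond forms and a carbon-carbon double bond becomes a single bond; the members are steps that start from one molecule, taken from a public data set and computed anew. Of a structure only the changing bonds, and which of them have an atom in common, decide on membership; 10 non-hydrogen atoms is the largest member's size. The reactant is an open-chain, uncharged diene: the methylene carbon is double-bonded to C6, C6 is singly bonded to C7, and C7 is double-bonded to C3, with one hydrogen on each of C7 and C3. N5 is a neutral nitrogen with three single bonds, to C6, to the amino nitrogen and to the hydroxyl oxygen. The chain links N5 to C3 through C6 and C7, so a bond between these two ends closes a ring within the one molecule. N5-C3 forms, and C7-C3 drops to a single bond. The product contains a new four-membered ring of N5, C6, C7 and C3, with the methylene group outside the ring on C6. N5 now bears a formal positive charge, with C6, C3, the amino nitrogen and the hydroxyl oxygen attached to it. C3 bears the methyl group, a hydrogen and the new bond, and C7 bears one hydrogen and a formal negative charge. Barriers from the minimum at the reactant end of the path, in electronic energy, in the gas phase, on geometries optimised at B3LYP-D3(BJ)/def2-SVP. 66.1 kcal/mol at B3LYP-D3(BJ)/def2-SVP, 65.3 kcal/mol at ωB97M-V/def2-TZVP: this step's barrier moves by -0.8 kcal/mol between the two. Of its class 96 steps are computed alike: for them that move has a median of -0.5 kcal/mol, and eight of ten lie between -3.4 kcal/mol and +2.8 kcal/mol: this step lies inside that span. The class's median move is small, -0.5 kcal/mol, so it is the allowance that counts; for a next step of this class computed alike, add the class's median to its barrier at B3LYP-D3(BJ)/def2-SVP and allow 3.3 kcal/mol either way for the barrier at ωB97M-V/def2-TZVP: eight of ten or more of the counted steps lay inside. For this step the sum of 66.1 kcal/mol and the median is 65.6 kcal/mol; the barrier at ωB97M-V/def2-TZVP is 65.3 kcal/mol, 0.3 kcal/mol away, within the allowance; without the median the distance is 0.8 kcal/mol. This step is one of the 96 steps counted.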